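`C/[N+:4]([CH2-:9])=[CH:6]\C#N.Cl[C:1]#[CH:5]`

The bonds to make are C6-C5 and C9-C1, and the same drawing tells what is lost: `C/[N+:4]([CH2-:9])=[CH:6]\C#N.Cl[C:1]#[CH:5]>>C[N:4]1[CH2:9][C:1](Cl)=[CH:5][C@@H:6]1C#N`. The step drawn here, read from left to right, is a 1,3-dipolar cycloaddition of an azomethine ylide to an alkyne.

On the left, the ylide has a methyl group on N4, which carries a formal positive charge. N4 is singly bonded to C9, a methylene end with a formal negative charge, and doubly bonded to C6, which bears one hydrogen and the cyano group. The alkyne is chloroacetylene: C1 bears the chlorine and C5 the hydrogen. On the right stands one neutral molecule, a five-membered ring of N4, C9, C1, C5 and C6, closed by the two new bonds. C5-C1 drops from a triple to a double bond. The double bond between nitrogen and the carbon with the cyano group is gone, and a single bond stands in its place. C6 is a stereocentre in the product, drawn as one enantiomer.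

The comparison is of electronic energies in the gas phase; a reaction energy is the difference between the separate, relaxed molecules of the two sides; one set of geometries, optimised at B3LYP-D3(BJ)/def2-SVP, serves both levels. The reaction energy of this step is -78.4 kcal/mol at M06-2X/def2-TZVP, -84.3 kcal/mol at ωB97M-V/def2-TZVP; the shift is -5.9 kcal/mol. For this class (482 counted steps), the shift has a median of -5.5 kcal/mol, eight of ten from -6.7 kcal/mol to -4.3 kcal/mol; among those counted, this step lies inside that span. For a further step in this class, take 5.5 kcal/mol off the value at M06-2X/def2-TZVP, and the result estimates its reaction energy at ωB97M-V/def2-TZVP, allowing 1.2 kcal/mol, that span's farthest reach from its median; that margin is on the change of level alone. This step by the rule: -78.4 kcal/mol less 5.5 kcal/mol comes to -83.9 kcal/mol, where ωB97M-V/def2-TZVP gives -84.3 kcal/mol; 0.4 kcal/mol apart, inside the margin.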